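What barrier does the step `COc1ccccc1[C:8]1=[CH:2][CH:6]=[CH:1][C@:5]1(C)[CH:4]=O>>COc1ccccc1[C:8]1=[C:5](C)[C@@H:1]([CH:4]=O)[CH:6]=[CH:2]1` have at each of the three levels of theory, and what shift separates each level from the level of the geometry?

C4-C1 has to form and C4-C5 has to break. C4 is the carbon of the aldehyde group. The ring has five carbon atoms, C1, C2, C6, C8 and C5, and C5 is bonded to C1, so the aldehyde group passes from one ring atom to its neighbour. On the left, C5 bears the methyl group and the aldehyde group, C8 bears the methoxyphenyl group, and C1 bears a hydrogen. On the right, C5 keeps its methyl group, C8 keeps the methoxyphenyl group, and C1 bears its hydrogen and the aldehyde group. The double bonds of the ring must shift as well. C2-C8 drops to a single bond and C1-C6 drops to a single bond. C5-C8 rises to a double bond and C6-C2 rises to a double bond. The step drawn here, read from left to right, is a [1,5]-sigmatropic shift of an acyl group around a cyclopentadiene ring.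

The saddle point and the minima on both sides were optimised at B3LYP-D3(BJ)/def2-SVP, and the other two levels are single points on those geometries. How high is the saddle point, what energy separates the two sides, and what do the other levels give for these two quantities?

What follows is electronic energy at B3LYP-D3(BJ)/def2-SVP in the gas phase wherever nothing else is named, with each barrier counted from the reactant at its lowest located minimum. The calculation places the saddle point at a 15.4 kcal/mol barrier in electronic energy above the reactant at its lowest located minimum at B3LYP-D3(BJ)/def2-SVP in the gas phase. For the two sides of the step, the optimised structures give a reaction energy of 2.7 kcal/mol in electronic energy between the separate, relaxed molecules of the two sides at B3LYP-D3(BJ)/def2-SVP in the gas phase.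

The next level changes the functional and keeps the basis set, and its single points yield a 15.5 kcal/mol barrier in electronic energy above the reactant at its lowest located minimum at ωB97X-D/def2-SVP//B3LYP-D3(BJ)/def2-SVP in the gas phase. The two sides of the step come out with a reaction energy of 2.0 kcal/mol in electronic energy between the separate, relaxed molecules of the two sides at ωB97X-D/def2-SVP//B3LYP-D3(BJ)/def2-SVP in the gas phase. As a shift, going from B3LYP-D3(BJ)/def2-SVP to ωB97X-D/def2-SVP//B3LYP-D3(BJ)/def2-SVP, in electronic energy in the gas phase, moves the barrier, counted from the reactant at its lowest located minimum, by 0.1 kcal/mol, which counts as about the same.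

The remaining level keeps that functional and changes the basis set, and here the saddle point stands at a 14.5 kcal/mol barrier in electronic energy above the reactant at its lowest located minimum at ωB97X-D/def2-TZVP//B3LYP-D3(BJ)/def2-SVP in the gas phase. For the two sides of the step, the single points yield a reaction energy of 0.2 kcal/mol in electronic energy between the separate, relaxed molecules of the two sides at ωB97X-D/def2-TZVP//B3LYP-D3(BJ)/def2-SVP in the gas phase. As a shift, going from B3LYP-D3(BJ)/def2-SVP to ωB97X-D/def2-TZVP//B3LYP-D3(BJ)/def2-SVP, in electronic energy in the gas phase, moves the barrier, counted from the reactant at its lowest located minimum, by 0.9 kcal/mol, which counts as about the same.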